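`CC(C)(C)/[CH:4]=[CH:6]\[CH2:7][O:8][CH:3]=[CH2:9]`

C9-C4 forms and O8-C7 breaks, in one reaction step that joins the terminal carbon of the vinyl group to the carbon bearing the tert-butyl group and detaches the oxygen from its methylene carbon. In the same step C3-O8 rises to a double bond, C7-C6 rises to a double bond, C9-C3 drops to a single bond and C6-C4 drops to a single bond.

The reactant is `CC(C)(C)/[CH:4]=[CH:6]\[CH2:7][O:8][CH:3]=[CH2:9]`, an open-chain ether with the oxygen O8 between two carbon chains. On one side of O8 stands a vinyl group: C3 is bonded to O8 and carries one hydrogen, and C9 is its terminal methylene carbon, double-bonded to C3. On the other side stands the methylene carbon C7, bonded to C6. C6 and C4 share a carbon-carbon double bond, each with one hydrogen, and C4 also carries a tert-butyl group. This double bond is drawn cis: the tert-butyl group on C4 and C7 on C6 stand on the same side of it. The tert-butyl group is the one substituent on the chain of reacting atoms, and C6 is the reacting atom next to C4. At the transition state the six atoms C9, C3, O8, C7, C6 and C4 form a ring, and its shape is a boat.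

The product is `CC(C)(C)[C@H:4]([CH2:9][CH:3]=[O:8])[CH:6]=[CH2:7]`, an open-chain aldehyde that also holds a terminal alkene. C3 is the aldehyde carbon, double-bonded to O8 and carrying one hydrogen, and it is bonded to the methylene carbon C9. C9 is bonded to C4, which carries one hydrogen, the tert-butyl group and a vinyl group made of C6 and C7, with C7 as its terminal methylene carbon. C4 is a stereocentre in the product, with four different groups, and the structure is drawn with one configuration there.

For this reaction's class there is a card, counted over 49 reactions that we computed ourselves; as drawn, each is a Claisen-type [3,3]-sigmatropic rearrangement of an allyl vinyl or allyl aryl ether, sulfide or amine, and each has a path that joins its two ends; all of them are computed here along the path that passes through a boat-shaped saddle point, start from a 6-substituted allyl vinyl ether, and vary in the (Z) group on the end carbon of the allyl part. At ωB97M-V/def2-TZVP//B3LYP-D3(BJ)/def2-SVP in the gas phase, all energies are electronic; a barrier counts from the minimum at the reactant end of the path. From 37.4 kcal/mol to 41.1 kcal/mol run the middle eight tenths of the card's barriers; the median of all is 39.8 kcal/mol. Tried on its own members, each left out in turn, the median of the others misses the calculated barrier by 1.4 kcal/mol on the mean; 82% of these estimates lie within two kcal/mol. Made without this reaction, the estimate is 39.8 kcal/mol. The calculation gives a barrier of 39.5 kcal/mol. That lies inside the span of the card's middle eight tenths. The estimate is 0.3 kcal/mol too high; this miss is smaller than the card's mean error, 1.4 kcal/mol. At the saddle point, C9-C4: between 2.44 Å and 2.52 Å in eight of ten of the card's reactions, 2.49 Å by the card's estimate, 2.51 Å in the calculation; O8-C7: between 1.97 Å and 2.10 Å in eight of ten of the card's reactions, 2.03 Å by the card's estimate, 2.00 Å in the calculation. By how far its bonds have changed, this is a central transition state.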